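`F[C:7]1=[CH:5][CH2:6][CH:9]=[CH:10][CH2:1]1>>F[c:7]1[cH:5][cH:6][cH:9][cH:10][cH:1]1.[H][H]` and `Clc1ccc([C:7]2=[CH:5][CH2:6][CH:9]=[CH:10][CH2:1]2)cc1>>Clc1ccc(-[c:7]2[cH:5][cH:6][cH:9][cH:10][cH:1]2)cc1.[H][H]`.

One class holds both reactions shown: taken from left to right as drawn, either one is a loss of dihydrogen from a cyclohexa-1,4-diene to an arene.

The single change between the two structures is the group on C7: a fluorine atom in the fluoro member, a 4-chlorophenyl ring in the 4-chlorophenyl member. On the left-hand side of each reaction stands one molecule, a carbocycle with two ring double bonds, C5-C7 and C10-C9, and two saturated ring carbons, C6 and C1. On the right-hand side stand two molecules: the arene that carries the group, and dihydrogen. The same bonds form and break in both members. The H6-H1 bond forms, and it is the one bond that the right-hand side has and the left-hand side has not. The H6-C6 and C1-H1 bonds break. The ring bonds C6-C5, C6-C9, C7-C1 and C1-C10 are drawn single on the left, and on the right each of them belongs to the arene ring, as do C5-C7 and C10-C9. The group is bonded to C7 on each side. C7 is next to C1, which gives up H1, and C5 stands between C7 and C6. In the 4-chlorophenyl member the chlorine is further off, at the far end of the attached ring.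

What is compared throughout is the electronic reaction energy in the gas phase; which member has the lower, that is the more negative, reaction energy is said only for differences above 1.0 kcal/mol; the structures of reactants and products were optimised once, at B3LYP-D3(BJ)/def2-SVP, and both levels use them; either member's reaction energy is a difference between the separate, relaxed molecules of the two sides: right-hand side less left-hand side.

At M06-2X/def2-TZVP, 1.1 kcal/mol is computed as the reaction energy of the fluoro member, -0.7 kcal/mol as that of the 4-chlorophenyl member; the two differ by 1.8 kcal/mol, with the 4-chlorophenyl member the lower.

The reaction energies at ωB97M-V/def2-TZVP are 2.4 kcal/mol (the fluoro member) and 0.6 kcal/mol (the 4-chlorophenyl member); the two differ by 1.8 kcal/mol, with the 4-chlorophenyl member the lower.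

The difference, the 4-chlorophenyl member's reaction energy less the fluoro member's, is itself a reaction energy: that of a formal exchange, the 4-chlorophenyl member's reaction run forwards and the fluoro member's run backwards.

The shifts from M06-2X/def2-TZVP to ωB97M-V/def2-TZVP are +1.3 kcal/mol (the fluoro member) and +1.3 kcal/mol (the 4-chlorophenyl member): the difference stays at -1.8 kcal/mol, the same to the tenth.

For 107 pairs from 71 reactions of the class, the median sizes are 1.5 kcal/mol for the shift of a reaction energy and 0.1 kcal/mol for the change of a difference; in eight pairs out of ten the change stays at 0.2 kcal/mol or less; ranking is possible at M06-2X/def2-TZVP for 45 pairs: at ωB97M-V/def2-TZVP the ranking comes out the same in 43, opposite in none, too close to call in 2; this pair is part of that count.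

Looking ahead to the next pair of this class, take the difference at ωB97M-V/def2-TZVP to be its value at M06-2X/def2-TZVP: within 0.2 kcal/mol of that value eight times out of ten; of the 45 ranked pairs the ranking survives in 43; the 0.1 kcal/mol of a difference compares with 1.5 kcal/mol for a reaction energy on its own: at least double; agreement between the two settings is counted; the accuracy of either level is a separate matter.

The rule holds exactly here: the difference is the same to the tenth at both settings; at M06-2X/def2-TZVP as at ωB97M-V/def2-TZVP, the lower reaction energy belongs to the 4-chlorophenyl member.

How often such an estimate holds was counted on some computed cases of the class; for further cases it may hold less often.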